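`C[C:6](=O)[O:3]/[C:8](C)=[N:7]/c1cccc(F)c1`

In the reactant, O3 links two carbons: C6, the carbonyl carbon of an acetyl group, and C8, which carries a methyl group and is double-bonded to N7. N7 in turn bears a fluorophenyl ring. The reaction as drawn is `C[C:6](=O)[O:3]/[C:8](C)=[N:7]/c1cccc(F)c1>>C[C:6](=O)[N:7](c1cccc(F)c1)[C:8](C)=[O:3]`. The step drawn here, read from left to right, is a Mumm rearrangement.

Comparing the two sides, N7-C6 forms and O3-C6 breaks, so the acetyl group passes from oxygen to nitrogen. C8-O3 rises to a double bond and C8-N7 drops to a single bond, so C8 becomes a second acetyl carbon, and the nitrogen of the product carries both acetyl groups and the ring. How high is the saddle point on the way there? From where is that height counted, and how does the number respond to the level of theory and to the medium?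

Unless something else is named, an energy here is an electronic energy at ωB97M-V/def2-TZVP on geometries from B3LYP-D3(BJ)/def2-SVP in the gas phase, and a barrier is counted from the reactant at its lowest located minimum. The saddle point then stands at a barrier in electronic energy above the reactant at its lowest located minimum at ωB97M-V/def2-TZVP//B3LYP-D3(BJ)/def2-SVP in the gas phase that comes to 20.7 kcal/mol. The path also begins at a minimum of its own, and counting from that point, the calculation has a barrier in electronic energy above the minimum at the reactant end of the path at ωB97M-V/def2-TZVP//B3LYP-D3(BJ)/def2-SVP in the gas phase that comes to 18.5 kcal/mol.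

Now the level of theory, applied to the same geometries. The barrier in electronic energy above the reactant at its lowest located minimum in the gas phase, always with the saddle point and the minima on both sides as optimised at B3LYP-D3(BJ)/def2-SVP, comes to 17.8 kcal/mol at B3LYP-D3(BJ)/def2-SVP, 18.0 kcal/mol at B3LYP-D3(BJ)/6-31G(d), 17.6 kcal/mol at PBE0-D3(BJ)/def2-SVP, 19.9 kcal/mol at ωB97X-D/6-311+G(d,p) and 20.7 kcal/mol at ωB97M-V/def2-TZVP. Each of the other levels can be set against the level of the geometries. Going from B3LYP-D3(BJ)/def2-SVP to B3LYP-D3(BJ)/6-31G(d)//B3LYP-D3(BJ)/def2-SVP, in electronic energy in the gas phase, moves the barrier, counted from the reactant at its lowest located minimum, by 0.2 kcal/mol, which counts as about the same. Then, going from B3LYP-D3(BJ)/def2-SVP to PBE0-D3(BJ)/def2-SVP//B3LYP-D3(BJ)/def2-SVP, in electronic energy in the gas phase, moves the barrier, counted from the reactant at its lowest located minimum, by 0.2 kcal/mol, which counts as about the same. The remaining comparison runs as follows: going from B3LYP-D3(BJ)/def2-SVP to ωB97X-D/6-311+G(d,p)//B3LYP-D3(BJ)/def2-SVP, in electronic energy in the gas phase, raises the barrier, counted from the reactant at its lowest located minimum, by 2.1 kcal/mol.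

The medium comes last, and the question is how far a surrounding continuum moves the same saddle point. Going from the gas phase to a conductor-like polarizable continuum model of acetonitrile at B3LYP-D3(BJ)/def2-SVP, in electronic energy, moves the barrier, counted from the reactant at its lowest located minimum, by 0.7 kcal/mol, which counts as about the same. For the other model of that solvent, going from the gas phase to the SMD (solvation model based on density) continuum model of acetonitrile at B3LYP-D3(BJ)/def2-SVP, in electronic energy, lowers the barrier, counted from the reactant at its lowest located minimum, by 1.5 kcal/mol. For the second solvent, going from the gas phase to a conductor-like polarizable continuum model of toluene at B3LYP-D3(BJ)/def2-SVP, in electronic energy, moves the barrier, counted from the reactant at its lowest located minimum, by 0.4 kcal/mol, which counts as about the same. Its other model completes the series: going from the gas phase to the SMD (solvation model based on density) continuum model of toluene at B3LYP-D3(BJ)/def2-SVP, in electronic energy, lowers the barrier, counted from the reactant at its lowest located minimum, by 1.6 kcal/mol.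

Where does the step lead? The step delivers a reaction energy in electronic energy between the minima at the two ends of the path at B3LYP-D3(BJ)/def2-SVP in the gas phase that comes to -14.8 kcal/mol. The calculation also finds a reaction energy in electronic energy between the minima at the two ends of the path at ωB97M-V/def2-TZVP//B3LYP-D3(BJ)/def2-SVP in the gas phase that comes to -13.4 kcal/mol.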